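The bonds at stake can be read from the labelled step `c1cc([C@H:8]2[CH:4]=[CH:7][CH2:10][CH:3]=[CH:1]2)co1>>c1cc(-[c:8]2[cH:4][cH:7][cH:10][cH:3][cH:1]2)co1.[H][H]`. H8-H10 forms, H8-C8 breaks and C10-H10 breaks. As drawn, from left to right, this step is a loss of dihydrogen from a cyclohexa-1,4-diene to an arene. The six-membered ring carries H8 on C8, the carbon that also bears the furan ring, and H10 on C10, the ring carbon opposite C8. C8 and C10 are not bonded to each other: C4 and C7 lie on one path around the ring between them, and C1 and C3 lie on the other. The two double bonds as drawn are C4-C7 and C3-C1, and these lose part of their double-bond character. C8-C4, C8-C1, C7-C10 and C10-C3 gain double-bond character in the same step, and the six carbons end up in a benzene ring.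

One and the same saddle point can carry several barrier numbers, each correct for its own way of counting. How high is the saddle point of this step? From which point is that height counted? How far does the number move when other functionals and basis sets are applied to the same geometries, and when a continuum medium is added?

Throughout, the level is ωB97M-V/def2-TZVP//B3LYP-D3(BJ)/def2-SVP in the gas phase and the energies are given in electronic energy, unless something else is named; a barrier is counted from the reactant at its lowest located minimum. The calculation puts the saddle point of this step at a 48.2 kcal/mol barrier in electronic energy above the reactant at its lowest located minimum at ωB97M-V/def2-TZVP//B3LYP-D3(BJ)/def2-SVP in the gas phase.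

Only one molecule enters the step as drawn, so separated partners play no part in the count. The path through the saddle point ends on the reactant side in a minimum of its own, and that minimum offers a second starting point. Counted from there, the same saddle point stands at a 47.4 kcal/mol barrier in electronic energy above the minimum at the reactant end of the path at ωB97M-V/def2-TZVP//B3LYP-D3(BJ)/def2-SVP in the gas phase.

The next question concerns the method, with the geometries held fixed. Side by side, the barrier in electronic energy above the reactant at its lowest located minimum in the gas phase, always with the saddle point and the minima on both sides as optimised at B3LYP-D3(BJ)/def2-SVP, comes to 44.2 kcal/mol at B3LYP-D3(BJ)/def2-SVP, 49.5 kcal/mol at M06-2X/6-31G(d), 48.4 kcal/mol at M06-2X/def2-TZVP, 50.1 kcal/mol at ωB97X-D/6-311+G(d,p) and 48.2 kcal/mol at ωB97M-V/def2-TZVP. Each of these can also be set against the level of the geometry itself. For the first pairing, in electronic energy in the gas phase, the change from B3LYP-D3(BJ)/def2-SVP to M06-2X/6-31G(d)//B3LYP-D3(BJ)/def2-SVP raises the barrier, counted from the reactant at its lowest located minimum, by 5.3 kcal/mol. In the same way, in electronic energy in the gas phase, the change from B3LYP-D3(BJ)/def2-SVP to M06-2X/def2-TZVP//B3LYP-D3(BJ)/def2-SVP raises the barrier, counted from the reactant at its lowest located minimum, by 4.2 kcal/mol. Finally among the levels, in electronic energy in the gas phase, the change from B3LYP-D3(BJ)/def2-SVP to ωB97X-D/6-311+G(d,p)//B3LYP-D3(BJ)/def2-SVP raises the barrier, counted from the reactant at its lowest located minimum, by 5.9 kcal/mol.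

The last question concerns the surrounding medium, and each of two solvents enters through two continuum models. For the first solvent, going from the gas phase to a conductor-like polarizable continuum model of acetonitrile at B3LYP-D3(BJ)/def2-SVP, in electronic energy, moves the barrier, counted from the reactant at its lowest located minimum, by 0.6 kcal/mol, which counts as about the same. With its second model, going from the gas phase to the SMD (solvation model based on density) continuum model of acetonitrile at B3LYP-D3(BJ)/def2-SVP, in electronic energy, moves the barrier, counted from the reactant at its lowest located minimum, by 0.4 kcal/mol, which counts as about the same. For the other solvent, going from the gas phase to a conductor-like polarizable continuum model of toluene at B3LYP-D3(BJ)/def2-SVP, in electronic energy, moves the barrier, counted from the reactant at its lowest located minimum, by 0.3 kcal/mol, which counts as about the same. Lastly, going from the gas phase to the SMD (solvation model based on density) continuum model of toluene at B3LYP-D3(BJ)/def2-SVP, in electronic energy, moves the barrier, counted from the reactant at its lowest located minimum, by 0.0 kcal/mol, which counts as about the same.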